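`CC(C)(C)c1c[n:6][c:1]([N:5]=[N+:8]=[N-:9])s1`

Look at the drawing with me, and read it atom by atom. The starting ring is five-membered and holds one sulfur and one nitrogen. That nitrogen is N6, and C1 is bonded to both N6 and the sulfur. On C1 hangs the azide chain: N5, then N8 with a formal plus charge, then N9 with a formal minus charge. A tert-butyl group sits on the other ring carbon bonded to sulfur, and the ring carbon between that one and N6 carries only hydrogen.

Here is the step as drawn: `CC(C)(C)c1c[n:6][c:1]([N:5]=[N+:8]=[N-:9])s1>>CC(C)(C)c1c[n:6]2[c:1](s1)[n:5][n:8][n:9]2`. As drawn, from left to right, this step is an azide-tetrazole ring closure.

Now compare the two sides, and you can read off what has to happen. N6-N9 forms, and that is the one new bond. Walk around the new ring with your finger: N6, C1, N5, N8, N9, and you are back at N6. The product as drawn has two five-membered rings sharing an edge, and it carries no formal charges. Every atom of the chain stays in the molecule, and the tert-butyl group keeps its place on the ring.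

What the drawing leaves open is the energy, and how the distance between N6 and N9 goes along the path. Unless something else is named, an energy here is an electronic energy at B3LYP-D3(BJ)/def2-SVP in the gas phase, and a barrier is counted from the minimum at the reactant end of the path. By bond order is meant the Wiberg bond order in the IAO basis, by charge the IAO charge. The path runs in one stage.

Keep your eye on N6 and N9. How far apart are they at the opening of the stretch in which the bonds change? 3% into the stretch of the path in which the bonds change, the electronic energy at B3LYP-D3(BJ)/def2-SVP in the gas phase stands at 16.7 kcal/mol above the minimum at the reactant end of the path; N6-N9 is 2.42 Å long (bond order 0.11).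

Where does the transition state lie? The transition state comes at 48% of the stretch of the path in which the bonds change.

And how far has the bond change come there? Judged by how far the bond change has come at the transition state, 39% (under 40% early, over 60% late), the transition state is early; the per cent of the stretch says where it lies on the way, which is another measure.

How high is the barrier? The calculation gives a barrier in electronic energy above the minimum at the reactant end of the path at B3LYP-D3(BJ)/def2-SVP in the gas phase that comes to 23.5 kcal/mol. Beside it stands a barrier in electronic energy above the minimum at the reactant end of the path at ωB97M-V/def2-TZVP//B3LYP-D3(BJ)/def2-SVP in the gas phase that comes to 21.6 kcal/mol.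

When does the new bond reach half of its change? N6-N9 reaches half of its change at 59% of the stretch of the path in which the bonds change.

Now look at N6 and N9 once more, at the close of the stretch. 98% into the stretch of the path in which the bonds change, the electronic energy at B3LYP-D3(BJ)/def2-SVP in the gas phase stands at 9.3 kcal/mol above the minimum at the reactant end of the path; N6-N9 is 1.42 Å long (bond order 1.11). At 98% of that stretch the path is not yet at its end: the energy there lies 4.5 kcal/mol above the minimum at the product end of the path. The step as drawn has a reaction energy in electronic energy between the minima at the two ends of the path at B3LYP-D3(BJ)/def2-SVP in the gas phase that comes to 4.8 kcal/mol. On the same geometries the more reliable ωB97M-V/def2-TZVP gives this step a reaction energy of -2.2 kcal/mol. Whether the step is uphill or downhill therefore depends on the level.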